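The question is how high the barrier of the step `Br[C:2]([CH:3]=[CH2:4])=[CH2:7].CN(C)C(=O)C[CH:6]=[O:1]>>CN(C)C(=O)C[C@H:6]1[CH2:7][C:2](Br)=[CH:3][CH2:4][O:1]1` lies and what its transition state looks like. The forecaster could see the structures, the bonds that change, the level, the medium and what was asked, and it could see no number of the calculation.

The step drawn here, read from left to right, is a hetero-Diels-Alder reaction of a diene with a heterodienophile. Partner A is `[CH2:4]=[CH:3][C:2](=[CH2:7])Br`, which bears C2, C3, C4 and C7, and partner B is `CN(C)C(=O)C[CH:6]=[O:1]`, which bears O1 and C6.

The drawn structures settle the bookkeeping. In partner A, C7 is double-bonded to C2 and C3 is double-bonded to C4, with C2 carrying the bromine. In partner B, C6 is double-bonded to O1, and a methylene links C6 to the dimethylamide group. Two bonds form, C7-C6 and C4-O1, so a six-membered ring closes that holds O1 between C4 and C6. C2-C3 rises to a double bond, while C7-C2, C3-C4 and C6-O1 each drop to a single bond. The bromine stays on C2 in the ring, and the side chain with the dimethylamide group stays on C6.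

The forecaster reasoned that an aldehyde meeting a diene with no catalyst should be a demanding case. It thought that the bromine on C2 would withdraw electron density from the diene and would do little to raise its nucleophilicity. It judged that the amide, held away from the aldehyde by a methylene, would activate the carbonyl only modestly. The forecaster concluded that the barrier should lie above that of an all-carbon reaction with an electron-poor dienophile.

For the lengths, the forecaster argued from polarity. It pictured C7 as the nucleophilic end of the diene, with lone-pair donation from the bromine-bearing neighbour reinforcing the electron density there. It expected C7 to attack the electrophilic carbon C6, and it reasoned that C7-C6 should be the more advanced of the two forming bonds. The forecaster assumed that oxygen would be less willing to commit until charge had redistributed, and it expected C4-O1 to stay long. For the look of the transition state, the forecaster inferred that both forming bonds would remain stretched and that the carbonyl would keep much of its double-bond character. It concluded that the transition state should be early.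

Now the answer from the calculation, which follows the exo path, with the reacting atoms forming a ring of six atoms at the transition state. Turning to the energies, unless something else is named, barriers are counted from the separated molecules and given in electronic energy, in the gas phase, at ωB97M-V/def2-TZVP//B3LYP-D3(BJ)/def2-SVP. Among the frontier orbitals of the separated partners, the gap from the HOMO of partner A to the LUMO of partner B at B3LYP-D3(BJ)/def2-SVP, 5.7 eV, is larger than the gap from the HOMO of partner B to the LUMO of partner A at B3LYP-D3(BJ)/def2-SVP, 5.3 eV. The step as a whole comes with a reaction energy of -30.2 kcal/mol at ωB97M-V/def2-TZVP//B3LYP-D3(BJ)/def2-SVP in the gas phase, in electronic energy, between the separate, relaxed molecules of the two sides.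

The medium is the next question. Going from the gas phase to the SMD (solvation model based on density) continuum model of toluene at B3LYP-D3(BJ)/def2-SVP, in electronic energy, raises the barrier, counted from the separated molecules, by 1.2 kcal/mol. Going from the gas phase to the SMD (solvation model based on density) continuum model of acetonitrile at B3LYP-D3(BJ)/def2-SVP, in electronic energy, raises the barrier, counted from the separated molecules, by 1.8 kcal/mol.

Then the barrier itself, in the gas phase. Level after level on the same structures (the saddle point and the minima on both sides, from B3LYP-D3(BJ)/def2-SVP), the barrier in electronic energy above the separated molecules in the gas phase reads 15.4 kcal/mol at B3LYP-D3(BJ)/def2-SVP, 23.2 kcal/mol at B3LYP/6-31G(d), 17.8 kcal/mol at M06-2X/6-31G(d), 22.5 kcal/mol at M06-2X/def2-TZVP and 21.9 kcal/mol at ωB97M-V/def2-TZVP. The blind forecast of 29.0 kcal/mol for the barrier in electronic energy above the separated molecules at ωB97M-V/def2-TZVP//B3LYP-D3(BJ)/def2-SVP in the gas phase was 7.1 kcal/mol too high.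

The geometry of the saddle point answers the question of the lengths. The optimised transition state has C7-C6 at 2.02 Å at the transition state. The forecast of 2.10 Å for C7-C6 was 0.08 Å too long, which counts as a hit. The new carbon-oxygen bond stands at the same point of the path with C4-O1 at 2.09 Å. The forecast of 2.50 Å for C4-O1 was 0.41 Å too long. The finished ring has C7-C6 at 1.54 Å at the product end of the path and C4-O1 at 1.42 Å.

That leaves the look of the transition state. As the measure for it, the bond orders are of Wiberg's kind, in the IAO basis and the charges are IAO charges, at B3LYP-D3(BJ)/def2-SVP. The saddle point carries C7-C6 with a bond order of 0.48 at the transition state and C4-O1 with a bond order of 0.32. In the old framework it carries C2-C3 with a bond order of 1.38 and C7-C2 with a bond order of 1.40, along with C3-C4 with a bond order of 1.50 and C6-O1 with a bond order of 1.43. Turning to charge, partner A has given up 0.21 e of charge at the transition state, and partner B has taken up 0.21 e of charge at the transition state. Over the whole path, along the path the bonds change in one stage. C7-C6 has covered 49% of the way to its product bond order at the transition state, and C4-O1 has covered 34% of the way to its product bond order. The two forming bonds have made 42% of their change in bond order on average. The blind forecast that the transition state would be early does not hold: this is a central transition state.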